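How does the azide in this reaction take hold of a carbon-carbon double bond, and how high is the barrier on the way?

Let us begin at the reactant end, with the two molecules side by side and every bond as drawn: `Clc1cccc([N:9]=[N+:2]=[N-:5])c1.C=CC(=O)[CH:1]=[CH2:4]>>C=CC(=O)[C@@H:1]1[N:9](c2cccc(Cl)c2)[N:2]=[N:5][CH2:4]1`. The step drawn here, read from left to right, is a 1,3-dipolar cycloaddition of an azide to an alkene.

Read the left side atom by atom. The azide is a chain of three nitrogens: N9 carries the benzene ring with its chlorine, N2 in the middle bears the formal positive charge, and N5 at the open end bears the formal negative charge. The other partner is a ketone with a vinyl group on each side of the carbonyl carbon. One of these vinyl groups carries labels: C1 is joined to the carbonyl carbon and double-bonded to C4, the methylene end. The second vinyl group and the carbonyl group appear unchanged on the right.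

Now read the right side. Two new bonds have formed, N9-C1 and N5-C4. N9 is joined to C1 and N5 to C4, so a ring of five atoms closes, running through C1, N9, N2, N5 and C4. In that ring, C1-C4 drops to a single bond, and N9-N2 drops to a single bond as well.

From here on we follow the path, and two conventions apply. Unless something else is named, barriers are counted from the complex of the two partners and given in electronic energy, in the gas phase, at B3LYP-D3(BJ)/def2-SVP. Also, by bond order is meant the Wiberg bond order in the IAO basis.

Begin with the gap between N9 and C1 and the gap between N5 and C4. 4% of the way along the stretch of the path in which the bonds change, the electronic energy at B3LYP-D3(BJ)/def2-SVP in the gas phase lies 8.2 kcal/mol above the complex of the two partners; N9-C1 measures 2.60 Å (bond order 0.05), N5-C4 measures 2.47 Å (0.08).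

How high is the barrier you asked about? The climb comes out as a barrier of 18.6 kcal/mol in electronic energy above the complex of the two partners at B3LYP-D3(BJ)/def2-SVP in the gas phase. Beside it stands a barrier of 22.9 kcal/mol in electronic energy above the complex of the two partners at ωB97M-V/def2-TZVP//B3LYP-D3(BJ)/def2-SVP in the gas phase.

Where along the path does the transition state lie? The transition state is reached at 44% of the stretch of the path in which the bonds change. Is that point early or late? Early or late is judged here by the bond orders: on average the two forming bonds have come 38% of their way at the transition state (early under 40%, late over 60%), which makes it early; the place on the way, in per cent of the stretch, is a second measure. Along the path the bonds change in one stage.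

In the calculated transition state the carbonyl group on C1 is s-cis: its oxygen lies on the same side of its bond to C1 as the double bond C1-C4.

Now look again at N9-C1 and N5-C4, at the transition state. 44% of the way along the stretch of the path in which the bonds change, the electronic energy at B3LYP-D3(BJ)/def2-SVP in the gas phase lies 18.6 kcal/mol above the complex of the two partners; N9-C1 measures 2.24 Å (bond order 0.28), N5-C4 measures 1.96 Å (0.48). At 44% of that stretch the path is not yet at its end: the energy there lies 34.7 kcal/mol above the minimum at the product end of the path. The calculation finds a reaction energy of -16.1 kcal/mol in electronic energy between the minima at the two ends of the path at B3LYP-D3(BJ)/def2-SVP in the gas phase.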